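Which bonds change in the step `C[C:9]([CH3:7])=[CH:10][CH-:5][N+:4]#[C:1]c1cccc(Cl)c1>>C[C:9](=[CH2:7])/[CH:10]=[CH:5]\[N:4]=[CH:1]\c1cccc(Cl)c1`, and what barrier does this step carry?

C1, the nitrile carbon, bears a phenyl ring with a chlorine meta to that bond and is triply bonded to N4, which carries the formal positive charge. N4 is joined to C5, a carbon with one hydrogen and the formal negative charge. C5 is joined to C10, and C10 is double-bonded to C9, which bears two methyl groups. C7 is one of these methyl carbons, and H7 is one of its three hydrogens.

The step drawn here, read from left to right, is a [1,6] shift of hydrogen from a methyl group, cis to the dipole on the far carbon of the vinyl group, to the nitrile carbon of a C-vinyl nitrile ylide, giving a 2-azatriene.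

H7 passes from C7 to C1: H7-C7 breaks and H7-C1 forms. C7-C9 rises to a double bond, C9-C10 drops to a single bond, and C10-C5 rises to a double bond. The carbon-nitrogen triple bond is drawn as a double bond in the product, which carries no formal charges. C1 now bears the former H7 and the aryl ring, and C7 is a methylene end on C9.

Gas phase, electronic energies, barriers from the reactant at its lowest located minimum; the geometries come from B3LYP-D3(BJ)/def2-SVP. This step's barrier is 16.6 kcal/mol at M06-2X/def2-TZVP and 15.5 kcal/mol at ωB97M-V/def2-TZVP: it moves by -1.1 kcal/mol. In its class the 166 steps computed alike have a median move of -1.0 kcal/mol; eight of ten moves range from -1.5 kcal/mol to -0.7 kcal/mol: this step lies inside that span. On a next step computed alike the M06-2X/def2-TZVP barrier and the class's median together estimate the barrier that ωB97M-V/def2-TZVP would give, allowance 0.5 kcal/mol: for eight of ten or more of the counted steps the allowance was enough. If nothing is added, this step's barrier at M06-2X/def2-TZVP is 1.1 kcal/mol off the one at ωB97M-V/def2-TZVP; once the median is added the distance is 0.1 kcal/mol (the sum: 15.6 kcal/mol): within the allowance. None of the 166 steps counted is this step.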